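In `[O-:8][c:5]1c(OC)cc(/C=N/Nc2nc3c(s2)c(C)ccc3)cc1Br.C[CH2:4][Br:6]>>c12cccc(C)c2sc(n1)N/N=C/c1cc(Br)[c:5]([O:8][CH2:4]C)c(c1)OC.[Br-:6]` the oxygen O8 carries the negative charge and sits on the ring carbon C5. The two ring neighbours of C5 bear a bromine atom and a methoxy group, and the ring carbon opposite C5 carries the side chain with its carbon-nitrogen double bond. On the other partner, C4 is a methylene carbon bonded to a methyl group and to Br6. Two bonds must change: O8-C4 forms and C4-Br6 breaks, and Br6 leaves as bromide. The step is an SN2 attack on an alkyl halide by an aryloxide. How high is the barrier of this step? In which kind of energy is it quoted, and from which zero is it counted? The energies below take the setting: gas-phase electronic energy, with barriers counted from the separate molecules, unless said otherwise. The neural network potential OrbMol v2 produced both geometries and energies. For the displacement at C4 the computation returns a barrier that comes to 6.0 kcal/mol in electronic energy above the isolated molecules. What becomes of this number in free energy? The treatment of low modes after Grimme places the entropy of each vibration between that of a harmonic oscillator and that of a free rotor, the softer vibrations closer to the rotor, while zero-point energy and enthalpy stay harmonic. Here the step has a barrier that comes to 18.7 kcal/mol in free energy (Grimme's treatment of low modes, at 298 K and 1 atm) above the isolated molecules. The barrier measured from the isolated molecules goes up by 12.7 kcal/mol once free energy is used instead of electronic energy. From where, then, is the barrier counted? A reaction of two partners offers two zeros: the isolated molecules and the pair bound together on the reactant side. The second zero, in electronic energy, gives the same saddle point a barrier that comes to 17.2 kcal/mol in electronic energy above the partners' complex. From the two partners' complex the electronic barrier is 11.2 kcal/mol higher than from the separate molecules. In free energy the second zero gives a barrier that comes to 18.0 kcal/mol in free energy above the complex of the two partners. The path was traced from one initial conformer. The potential imitates ωB97M-V/def2-TZVPD.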